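Two bonds have to be made and one broken in `[CH2:5]=[O+:3][O-:2].N#CC1([OH:6])CCCC1>>N#CC1([O:6][CH2:5][O:3][OH:2])CCCC1`: C5-O6 and O2-H6 form, and O6-H6 breaks. Trust only what the drawing shows, and read it atom by atom. In `[CH2:5]=[O+:3][O-:2]`, the methylene carbon C5 is doubly bonded to O3, which carries a formal plus charge, and O3 is joined to O2, which carries a formal minus charge. In `N#CC1([OH:6])CCCC1`, a ring of five carbons bears the cyano group and O6 on one and the same ring carbon, and H6 sits on O6. In `N#CC1([O:6][CH2:5][O:3][OH:2])CCCC1`, the chain runs from the ring carbon through O6, C5, O3 and O2, and the former H6 sits on O2. So H6 has changed oxygen atoms, and C5 has taken O6 as a new neighbour. On the left partner, C5 and O2 are the two atoms that gain a new neighbour. C5-O3 drops to a single bond. The ring, the cyano group and the link from O3 to O2 appear unchanged on both sides of the arrow. The step drawn here, read from left to right, is an addition of the O-H bond of a single water or alcohol molecule across a carbonyl oxide, computed in the gas phase.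

The energy terms come next, and a sceptic wants them spelled out: unless something else is named, an energy here is an electronic energy at B3LYP-D3(BJ)/def2-SVP in the gas phase and a barrier is counted from the complex of the two partners. Bond orders need the same scrutiny: the charges are IAO charges and the bond orders are of Wiberg's kind, in the IAO basis. The path runs in one stage.

Where along the way does the transition state lie? 32% of the stretch of the path in which the bonds change lies before the transition state. Does H6 belong to O6 there, to O2, or to neither? 32% into the stretch of the path in which the bonds change, the electronic energy at B3LYP-D3(BJ)/def2-SVP in the gas phase stands at 9.1 kcal/mol above the complex of the two partners; C5-O6 is 2.03 Å long (bond order 0.33), O2-H6 is 1.41 Å long (0.30), O6-H6 is 1.10 Å long (0.58). How high does that make the barrier? The calculation gives a barrier of 9.1 kcal/mol above the complex of the two partners, in electronic energy at B3LYP-D3(BJ)/def2-SVP in the gas phase. And by a second method? Beside it stands a barrier of 9.1 kcal/mol above the complex of the two partners, in electronic energy at ωB97M-V/def2-TZVP//B3LYP-D3(BJ)/def2-SVP in the gas phase.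

How much of the bond change has that saddle point really seen? The three forming and breaking bonds have made 26% of their change in bond order at the transition state, on average: by that measure (under 40% early, over 60% late) it is early; where it lies on the way, in per cent of the stretch, is another measure. Is O2-H6 ahead of O6-H6 there, or the reverse? At the transition state, O2-H6 and O6-H6 are about equally far along. And along the whole path, does one of this pair run ahead of the other? Along the path O2-H6 and O6-H6 change together. Where does each of the pair reach its midpoint, and where does C5-O6? O2-H6 is half changed at 40% of the stretch of the path in which the bonds change; O6-H6 is half changed at 40% of that stretch; C5-O6 is half changed at 41% of that stretch.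

Further along, is O6-H6 truly gone, and how has C5-O6 fared? 99% into the stretch of the path in which the bonds change, the electronic energy at B3LYP-D3(BJ)/def2-SVP in the gas phase stands at 27.2 kcal/mol below the complex of the two partners; C5-O6 is 1.43 Å long (bond order 0.94), O2-H6 is 0.98 Å long (0.81), O6-H6 is 1.88 Å long (0.06). The path goes on beyond the point at 99% of that stretch: the energy there is still 6.7 kcal/mol above the minimum at the product end of the path. The step carries a reaction energy of -33.9 kcal/mol between the minima at the two ends of the path, in electronic energy at B3LYP-D3(BJ)/def2-SVP in the gas phase.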